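I start with what the forecaster had. It had the structures, the list of bonds that change, the method and the medium. It had no energy, no length and no bond order from the calculation.

The step itself is `N[N:7]([N:9]=[O:3])[CH2:6][OH:5]>>N[N:7]=[CH2:6].[O:3]=[N:9][OH:5]`. I read it off the drawing. The hydroxyl oxygen O5 sits on C6. C6 sits on N7. N7 carries the nitroso nitrogen N9 and an amino group. O5-N9 forms. N7-N9 breaks. C6-O5 breaks. C6-N7 rises to a double bond. The products are `[CH2:6]=[N:7]N` and `[O:3]=[N:9][OH:5]`. The reacting atoms O5, C6, N7 and N9 close a ring of four atoms at the transition state.

Now the reasoning of the forecaster. The forecaster reasoned that a ring of four atoms would give poor orbital overlap and should cost energy. It thought that N7-N9 would be weak to begin with, and that the amino group on N7 would loosen it further. It reasoned that N9 should accept the incoming oxygen readily, and that C6-O5 should already lean toward breaking. Weighing these against three bonds reorganising at once, the forecaster settled on its expected barrier.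

On geometry, the forecaster reasoned that N7-N9 should be stretched a good way, so that N7 could supply the new double bond to C6. It expected O5-N9 to be partly made, longer than a finished single bond would be. The forecaster concluded that the transition state should be central.

I turn to the calculation, geometry to begin with. For reference, the calculation gives N7-N9 measuring 1.33 Å at the reactant end of the path and C6-O5 measuring 1.40 Å. At the saddle point it gives O5-N9 at 1.93 Å and N7-N9 at 2.12 Å and C6-O5 at 2.06 Å at the transition state. The new bond ends with O5-N9 measuring 1.42 Å at the product end of the path.

How far has each bond changed? A word on definitions: the bond orders are of Wiberg's kind, in the IAO basis and the charges are IAO charges. By the calculation, N7-N9 stands at 78% of its change in bond order at the transition state, and C6-O5 stands at 71% of its change in bond order. For the new bond, O5-N9 stands at 48% of its change in bond order. The calculation also finds that at the transition state, N7-N9 is further along than O5-N9. Over the whole ring, on average the three forming and breaking bonds stand at 65% of their change in bond order at the transition state. The calculation gives a C6-N7 bond order of 1.55. As for the course of the path, the path has a single stage.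

Next I need the energy. A convention for it: what follows is electronic energy at B3LYP-D3(BJ)/def2-SVP in the gas phase wherever nothing else is named, with each barrier counted from the minimum at the reactant end of the path. The calculation gives a barrier of 58.7 kcal/mol in electronic energy above the minimum at the reactant end of the path at B3LYP-D3(BJ)/def2-SVP in the gas phase. It also gives a reaction energy of 25.0 kcal/mol in electronic energy between the minima at the two ends of the path at B3LYP-D3(BJ)/def2-SVP in the gas phase.

Now I go guess by guess. On the height: the blind forecast of 38.0 kcal/mol for the barrier in electronic energy above the minimum at the reactant end of the path at B3LYP-D3(BJ)/def2-SVP in the gas phase came out 20.7 kcal/mol too low. On the new bond: the blind forecast of 1.85 Å for O5-N9 at the transition state came out 0.08 Å too short, which counts as a hit. On the nitrogen-nitrogen bond: the forecast of 1.95 Å for N7-N9 came out 0.17 Å too short. On the place of the saddle point: the blind forecast that the transition state would be central does not hold: the saddle point is late.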